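`Clc1cccc(/[CH:7]=[S+:4]/[O-:8])c1.C[C:2]#[C:9]C(F)F`

Student: If the group on C7 goes from isopropyl to 3-chlorophenyl, what happens to the barrier of this ring closure?

Tutor: Begin with what stays the same. Both reactions use one partner, `C[C:2]#[C:9]C(F)F`, whose triple bond runs between C2, which carries a methyl group, and C9, which carries a difluoromethyl group. Both also use a three-atom chain of C7, S4 and O8, drawn with a double bond between C7 and S4 and a negative charge on O8. Here is the reaction of the 3-chlorophenyl member: `Clc1cccc(/[CH:7]=[S+:4]/[O-:8])c1.C[C:2]#[C:9]C(F)F>>C[C:2]1=[C:9](C(F)F)[C@H:7](c2cccc(Cl)c2)[S:4][O:8]1`.

Read it atom by atom. Two bonds form, C7-C9 and O8-C2, and the chain and the triple bond close into a five-membered ring of C7, S4, O8, C2 and C9. C7-S4 drops to a single bond, and C9-C2 drops to a double bond.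

Now the one change. The molecule `[O-:8]/[S+:4]=[CH:7]/c1cccc(Cl)c1` has a 3-chlorophenyl group on C7, and `CC(C)/[CH:7]=[S+:4]/[O-:8]` has an isopropyl group in that position. C7 is an atom that takes on a new bond, and the varied group sits directly on it. The other new bond, O8-C2, forms at O8, two bonds away from C7.

That leaves some open questions. How high is the barrier in each member? How far has each new bond come at the transition state? What charges sit on the reacting atoms? Where does each reaction end?

Take the barrier to begin with, and a word on terms: what follows is electronic energy at ωB97M-V/def2-TZVP on geometries from B3LYP-D3(BJ)/def2-SVP in the gas phase wherever nothing else is named, with each barrier counted from the complex of the two partners. Set the two members side by side, and from the isopropyl member to the 3-chlorophenyl member the barrier in electronic energy above the complex of the two partners at ωB97M-V/def2-TZVP//B3LYP-D3(BJ)/def2-SVP in the gas phase goes down by 3.0 kcal/mol, from 24.4 kcal/mol to 21.4 kcal/mol.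

Next, look at each transition state, where the reacting atoms form a ring of five atoms in both members. The bond to ask about is C7-C9, on the carbon that carries the varied group, and then O8-C2. For these questions, by bond order is meant the Wiberg bond order in the IAO basis, by charge the IAO charge, at B3LYP-D3(BJ)/def2-SVP. Where on the path does the saddle point stand? In the calculation, the transition state is early in both members. And the two new bonds, with the charges on the four atoms that join up? Here the two members are about the same in the share of its change in bond order that C7-C9 has made, the share of its change in bond order that O8-C2 has made, the charge on C7, the charge on O8, the charge on C9 and the charge on C2, all at the transition state.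

Now the other end of the path, the five-membered rings `CC1=C(C(F)F)[C@H](c2cccc(Cl)c2)SO1` and `CC1=C(C(F)F)[C@@H](C(C)C)SO1`. For these two, the reaction energy in electronic energy between the minima at the two ends of the path at ωB97M-V/def2-TZVP//B3LYP-D3(BJ)/def2-SVP in the gas phase for the isopropyl member, -50.3 kcal/mol, and that for the 3-chlorophenyl member, -50.4 kcal/mol, are about the same.

How far does the effect on the barrier hang on the method? Look at the energies from the method of the geometries. The calculation has an 18.8 kcal/mol barrier in electronic energy above the complex of the two partners at B3LYP-D3(BJ)/def2-SVP in the gas phase for the isopropyl member. Beside it stands a 16.0 kcal/mol barrier in electronic energy above the complex of the two partners at B3LYP-D3(BJ)/def2-SVP in the gas phase for the 3-chlorophenyl member.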